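`C/C(=N\O)c1ccc(S(=O)(=O)c2nc[c:8]([C@@:4]3([O:9]C)[CH2:3][CH2:2][O:7][C@@H:5]([CH3:1])[CH2:6]3)s2)cc1`

A: Beside the moving part sit a methoxy group, held on C4 through O9, a thiazole ring, held on C4 through C8, and a methyl group, C1, on C5. Here is the whole molecule: `C/C(=N\O)c1ccc(S(=O)(=O)c2nc[c:8]([C@@:4]3([O:9]C)[CH2:3][CH2:2][O:7][C@@H:5]([CH3:1])[CH2:6]3)s2)cc1`

B: C8 is a thiazole carbon bonded to the ring sulfur. Across that ring I read a sulfonyl bridge to a benzene ring, and the benzene ring carries an oxime at its far end. The origin of energies and coordinates is OrbMol v2, which is a neural network potential.

A: The part that moves is the ring C3-C2-O7-C5-C6-C4, with O7 as its ring oxygen. C2, C3 and C6 are plain methylene carbons, and C6 stands between the substituted carbons C4 and C5. The step is a tetrahydropyran ring passing out of its chair.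

B: No bond forms or breaks on the way, and start and end are drawn alike. The drawing leaves the shape open, though. Where do the methyl, the methoxy and the thiazole point in the chair?

A: In the chair, C1 on C5 is equatorial, O9 on C4 is axial and C8 on C4 is equatorial.

B: Does an axial group settle which of the ring's chairs lies lower?

A: A chair with an axial group need not be the lower of the ring's two chairs.

B: What shape does the ring reach from there, and how far does it pucker?

A: The ring sets out as a chair and finishes as a twist-boat. The total pucker of the ring goes from 0.57 Å in the chair to 0.58 Å at the saddle point and to 0.75 Å in the twist-boat.

B: And the energies?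

A: The scale is gas-phase electronic energy, from the starting minimum, where nothing else is named. The chair must cross a barrier of 11.6 kcal/mol in electronic energy. The barrier is that of a single initial conformer. The companion figure is 11.3 kcal/mol as the free energy of activation at 298 K (low modes treated after Grimme). Counted from the start, the final form is 8.0 kcal/mol higher in electronic energy. In free energy at 298 K, end minus start is 7.6 kcal/mol. The twist-boat faces a return barrier of 3.6 kcal/mol in electronic energy.

B: What stands behind these energies?

A: The potential approximates ωB97M-V with def2-TZVPD.

B: And what lies past the twist-boat?

A: This is the first leg of a ring inversion; the way on to the other chair was not computed.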